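Which groups sit on the reacting atoms? You can read them off the reaction as drawn: `Fc1c(F)c(F)c([C:2](=[O:3])[N-:4][N+:5]#[C:1]c2ccccc2)c(F)c1F>>Fc1c(F)c(F)c(-[c:2]2[o:3][c:1](-c3ccccc3)[n:5][n:4]2)c(F)c1F`.

As drawn, from left to right, this step is a ring closure of an N-acyl nitrile imine to a 1,3,4-oxadiazole.

Take the reactant piece by piece, starting at the carbonyl group. C2 is the carbonyl carbon: it is double-bonded to O3 and single-bonded to N4 and to a pentafluorophenyl ring. Five fluorines stand on that ring, one on every position other than the one joined to C2. N4 carries the formal negative charge, and its two neighbours are C2 and N5. N5 carries the formal positive charge and is joined to C1 by a triple bond. And what sits on C1? A phenyl ring with no substituents, and that ring is the one other neighbour of C1. So you are looking at an open chain of five atoms, O3, C2, N4, N5 and C1, with an aryl group on C2 and another on C1. O3 and C1 are the two ends of that chain.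

How many bonds form? One: C1-O3 forms, and it joins the two ends. How many break? None, as drawn; each other change is one of bond order. C2-O3 drops to a single bond. N4-C2 rises to a double bond. And C1-N5? Drawn triple in the reactant, it is a double bond once you write the product with localised bonds.

What is new in the product, `Fc1c(F)c(F)c(-[c:2]2[n:4][n:5][c:1](-c3ccccc3)[o:3]2)c(F)c1F`, is a five-membered ring of O3, C2, N4, N5 and C1 that carries no formal charges, with the pentafluorophenyl ring on C2 and the phenyl ring on C1.

B3LYP-D3(BJ)/def2-SVP, gas phase, for energies, geometries and harmonic frequencies alike; in this class one molecule passes through the saddle point, and both barriers count from the reactant at its lowest located minimum. The energy that vibrations keep at absolute zero, the zero-point energy, differs between starting point and saddle point: that difference is added. A correction of -0.4 kcal/mol leads from 7.1 kcal/mol in electronic energy to 6.7 kcal/mol with zero-point energy. 97 reactions of the class are counted: their median correction is -0.4 kcal/mol, and four of five run from -0.5 kcal/mol to -0.3 kcal/mol. What to try on a further reaction of the class: take off 0.4 kcal/mol, allow a margin of 0.1 kcal/mol; at least four cases in five stayed inside that. Here: 7.1 kcal/mol less 0.4 kcal/mol leaves 6.7 kcal/mol, against 6.7 kcal/mol computed: 0.0 kcal/mol apart, inside the margin.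

How often such an estimate holds was counted on some computed cases of the class; for further cases it may hold less often.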